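The difluoromethyl member is drawn as `FC(F)[C:2]1=[CH:8][C:1](=[O:4])[C:10](=[O:5])[O:7]1>>FC(F)[C:2]([CH:8]=[C:1]=[O:4])=[O:7].[C-:10]#[O+:5]`, and the 3-nitrophenyl member as `O=[N+]([O-])c1cccc([C:2]2=[CH:8][C:1](=[O:4])[C:10](=[O:5])[O:7]2)c1>>O=[N+]([O-])c1cccc([C:2]([CH:8]=[C:1]=[O:4])=[O:7])c1.[C-:10]#[O+:5]`. Each of the two reactions drawn here, read from left to right, is a loss of carbon monoxide from a furan-2,3-dione to an alpha-oxoketene.

The single change between the two structures is the group on C2: a difluoromethyl group in the difluoromethyl member, a 3-nitrophenyl group in the 3-nitrophenyl member. The difluoromethyl group is one carbon bearing two fluorine atoms and one hydrogen. The 3-nitrophenyl group is a benzene ring joined to C2 through one ring carbon, with a nitro group meta to that link. Outside this group, the two reactions are drawn alike. Each reactant is a five-membered ring of four carbons and one oxygen, whose atoms run C2, C8, C1, C10, O7. C2 and C8 are joined by a double bond, and C8 carries one hydrogen. C1 is a carbonyl carbon bearing O4, and C10 is a carbonyl carbon bearing O5 and bonded to the ring oxygen O7. Two bonds break, O7-C10 and C10-C1, and C10 leaves the ring with O5 as carbon monoxide. In the drawing, O7-C2 rises to a double bond, C8-C2 drops to a single bond, C1-C8 rises to a double bond and C10-O5 rises to a triple bond. C2 keeps all its neighbours and stands next to O7, one end of a breaking bond. The other product is an open chain: a ketone at C2, still bearing the varied group, joined through C8 to the ketene unit that ends in C1 and O4.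

One set of geometries, from the gas phase, serves both media; all barriers here are electronic energies from one level, B3LYP-D3(BJ)/def2-SVP; gaps of 1.0 kcal/mol or less are left uncalled; either member's barrier starts from the reactant at its lowest located minimum. The difluoromethyl member comes to a barrier of 23.9 kcal/mol in the gas phase, the 3-nitrophenyl member to one of 27.0 kcal/mol: the two lie 3.1 kcal/mol apart, and the difluoromethyl member has the lower barrier. For the difluoromethyl member the barrier in a conductor-like polarizable continuum model of acetonitrile is 26.8 kcal/mol, for the 3-nitrophenyl member it is 30.7 kcal/mol: the two lie 3.9 kcal/mol apart, and the difluoromethyl member has the lower barrier. From the gas phase to the conductor-like model of acetonitrile the difluoromethyl member's barrier moves by +2.9 kcal/mol and the 3-nitrophenyl member's by +3.7 kcal/mol; with its sign, as the 3-nitrophenyl member's barrier less the difluoromethyl member's, the gap reads +3.1 kcal/mol and then +3.9 kcal/mol: a move of 0.8 kcal/mol. With 345 pairs of 238 reactions of this class counted, a single barrier moves by a median of 3.0 kcal/mol, the gap of a pair by a median of 0.4 kcal/mol, signs left aside; eight of ten gaps keep within 0.9 kcal/mol; of the 196 pairs whose gap is called in the gas phase, the order is kept in the conductor-like model of acetonitrile by 183, turned round by none and too close to call for 13; this pair is among those counted. Where a further pair of the class comes in, what the gap is in the gas phase serves as the estimate in the conductor-like model of acetonitrile, and 0.9 kcal/mol is what eight of ten keep within; a barrier by itself moves by 3.0 kcal/mol in the median, at least twice as far as a gap (0.4 kcal/mol); the 0.9 kcal/mol comes from the spread of the gaps' moves and holds nothing of the error of the continuum model. With 0.8 kcal/mol, the move of this pair's gap lies within the 0.9 kcal/mol that eight of ten keep; the order of the two holds, with the difluoromethyl member the lower in the gas phase as in the conductor-like model of acetonitrile.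

How often such an estimate holds was counted on some computed cases of the class; for further cases it may hold less often.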